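The 4-methoxyphenyl member: `COc1ccc([C:3]#[N+:4][S-:8])cc1.C[C:5]#[C:1]Br>>COc1ccc(-[c:3]2[n:4][s:8][c:5](C)[c:1]2Br)cc1`. The 2-fluorophenyl member: `Fc1ccccc1[C:3]#[N+:4][S-:8].C[C:5]#[C:1]Br>>C[c:5]1[s:8][n:4][c:3](-c2ccccc2F)[c:1]1Br`. The pair shown is made of two reactions of a single class: each time, from left to right as drawn, a 1,3-dipolar cycloaddition of a nitrile sulfide to an alkyne.

The 4-methoxyphenyl member and the 2-fluorophenyl member use the same alkyne on the left-hand side, with a bromine atom on C1, a methyl group on C5, and C1-C5 drawn as a triple bond. Its partner on that side is a nitrile sulfide, a chain of C3, N4 and S8, with C3-N4 drawn as a triple bond, a formal plus charge on N4 and a formal minus charge on S8. The right-hand side of each reaction is one neutral molecule. That molecule contains a five-membered ring. The ring runs from C3 to N4 to S8 to C5 to C1 and back to C3. Two bonds form: C3-C1 and S8-C5. No bond drawn on the left-hand side is missing from the right-hand side, and the triple bonds C3-N4 and C1-C5 stand as ring bonds in the product. The formal charges on N4 and S8 are gone.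

The one group that changes is the aryl group on C3. In the 4-methoxyphenyl member it is a benzene ring with a methoxy group on the ring carbon opposite the one joined to C3. In the 2-fluorophenyl member it is a benzene ring with a fluorine atom on the ring carbon adjacent to the one joined to C3. On both sides of each reaction, this aryl group sits directly on C3, an atom whose bonds change.

The four reaction energies are electronic energies, computed at B3LYP-D3(BJ)/def2-SVP; structures are not part of the comparison: reactants and products are the gas-phase ones in both media; two reaction energies within 1.0 kcal/mol of each other are too close to call; otherwise the more negative one is named as the lower; for both members the reaction energy is taken between the separate, relaxed molecules of the two sides, right-hand side less left-hand side. The 4-methoxyphenyl member's reaction energy in the gas phase amounts to -80.4 kcal/mol, the 2-fluorophenyl member's to -81.2 kcal/mol; with a difference of 0.8 kcal/mol no lower member is named. In a conductor-like polarizable continuum model of toluene the 4-methoxyphenyl member shows a reaction energy of -78.6 kcal/mol, the 2-fluorophenyl member one of -80.0 kcal/mol; the difference comes to 1.4 kcal/mol, and the lower value belongs to the 2-fluorophenyl member. The difference, the 2-fluorophenyl member's reaction energy less the 4-methoxyphenyl member's, is what a formal exchange would cost or give: the 2-fluorophenyl member's reaction forwards together with the 4-methoxyphenyl member's backwards. From the gas phase to the conductor-like model of toluene, +1.8 kcal/mol is the shift of the 4-methoxyphenyl member's reaction energy and +1.2 kcal/mol that of the 2-fluorophenyl member's; that takes the difference from -0.8 kcal/mol to -1.4 kcal/mol: a change of 0.6 kcal/mol. From 281 reactions of this class 363 pairs were formed and counted: the median shift of a reaction energy is 1.8 kcal/mol in size, the median change of a difference 0.2 kcal/mol; eight in ten differences change by 0.6 kcal/mol or less; a lower member can be named in the gas phase in 186 pairs: in the conductor-like model of toluene the same member is lower in 176, the other in none, and the call is too close in 10; the pairs counted for the class include this pair. Given a further pair from this class, carry the difference in the gas phase over unchanged; eight times out of ten the difference in the conductor-like model of toluene lies within 0.6 kcal/mol of that; the lower member stays the lower in 176 of 186 pairs that can be ranked; for a single reaction energy the median shift is 1.8 kcal/mol: at least twice a difference's 0.2 kcal/mol; the counts compare one setting with the other and give no verdict on the continuum model. Held against that rule, this pair's difference changes by 0.6 kcal/mol, within the rule's 0.6 kcal/mol; in the gas phase no lower member can be named, while in the conductor-like model of toluene the 2-fluorophenyl member lies lower.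

How often such an estimate holds was counted on some computed cases of the class; for further cases it may hold less often.

On the same geometries the more reliable ωB97M-V/def2-TZVP gives gas-phase reaction energies of -87.7 kcal/mol for the 4-methoxyphenyl member and -89.9 kcal/mol for the 2-fluorophenyl member. By those values the 2-fluorophenyl member has the lower reaction energy.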